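Two bonds, named by the labels in `C/[CH:1]=[N+:2]1\CCC(=O)[N-:4]1.C/[CH:8]=[N:7]/C>>C[C@H:1]1[N:2]2CCC(=O)[N:4]2[C@@H:8](C)[N:7]1C`, have to form: C1-N7 and N4-C8. C1-N2 drops to a single bond, and N7-C8 drops to a single bond. The step drawn here, read from left to right, is a 1,3-dipolar cycloaddition of an azomethine imine to an imine. Of the two molecules, partner A is `C/[CH:1]=[N+:2]1\CCC(=O)[N-:4]1`, which bears C1, N2 and N4, and partner B is `C/[CH:8]=[N:7]/C`, which bears N7 and C8.

Partner A contains a five-membered ring. In that ring N2 carries the formal positive charge and N4 the formal negative charge, and the carbonyl carbon is bonded to N4. C1 bears a methyl group, C8 bears a methyl group, and N7 bears a methyl group as well. What do we need to ask next? Whether anything stands between the two ends of the path, what the geometry is at its top, and how high that top lies.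

Does the path pause on the way? Here the path runs in one stage, and its saddle point has a single imaginary frequency of 425i cm-1. How wide are the gaps between the reacting atoms at that point? The optimised structure, which is endo, has lengths of 1.96 Å for C1-N7 and 2.12 Å for N4-C8 at the transition state. For comparison, the closed ring has C1-N7 measuring 1.46 Å at the product end of the path and N4-C8 measuring 1.46 Å.

Next come the electrons, and here the charges are IAO charges and the bond orders are of Wiberg's kind, in the IAO basis, at B3LYP-D3(BJ)/def2-SVP. How far has each new bond come? The calculation finds a C1-N7 bond order of 0.46 at the transition state and an N4-C8 bond order of 0.37. Put as progress, C1-N7 stands at 47% of its change in bond order, and N4-C8 stands at 38% of its change in bond order. What of the two bonds drawn double in the reactants? The same structure carries a C1-N2 bond order of 1.33 at the transition state and an N7-C8 bond order of 1.46. Where between reactants and product does this point lie? On average the two forming bonds stand at 43% of their change in bond order, and this is a central transition state.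

Which partner gives electrons on the way up? The calculation assigns a net charge of -0.01 e on partner A at the transition state and a net charge of 0.01 e on partner B at the transition state. Which pair of frontier orbitals lies closer in energy? In the separate partners, the gap from the HOMO of partner B to the LUMO of partner A at B3LYP-D3(BJ)/def2-SVP, 5.3 eV, is smaller than the gap from the HOMO of partner A to the LUMO of partner B at B3LYP-D3(BJ)/def2-SVP, 6.0 eV.

That leaves the height of the step and where it ends. For these, unless the sentence names something else, read every energy as electronic energy at ωB97X-D/def2-SVP on geometries from B3LYP-D3(BJ)/def2-SVP in the gas phase and every barrier as measured from the complex of the two partners. The climb comes out as a 17.5 kcal/mol barrier in electronic energy above the complex of the two partners at ωB97X-D/def2-SVP//B3LYP-D3(BJ)/def2-SVP in the gas phase. The step closes with a -28.5 kcal/mol reaction energy in electronic energy between the minima at the two ends of the path at ωB97X-D/def2-SVP//B3LYP-D3(BJ)/def2-SVP in the gas phase.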